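The question is how the reaction `FC(F)(F)[C:6](=[CH2:3])[N-:2][N+:7]#[C:9]c1ccoc1>>FC(F)(F)[C:6]1=[N:2][N:7]=[C:9](c2ccoc2)[CH2:3]1` runs along its path from the reactant end to the product end, how high its barrier stands and where its transition state lies. At the reactant end stands an open chain. C6 carries the trifluoromethyl group, a double bond to the methylene carbon C3 and a single bond to N2, which bears a formal negative charge. N2 is joined by a single bond to N7, which bears a formal positive charge, and N7 is joined by a triple bond to C9. C9 carries the furan ring. C3 and C9 are the two ends of this chain.

The step drawn here, read from left to right, is a 1,5-electrocyclisation of an N-vinyl nitrile imine.

The drawn product holds a five-membered ring. Going round it one meets C6, N2, N7, C9 and C3. The trifluoromethyl group stays on C6 and the furan ring stays on C9. The one new bond is C9-C3, and it closes the ring. In the drawing, C6-C3 drops to a single bond and N2-C6 rises to a double bond. C9-N7 is a triple bond in the reactant and a double bond in the product. The formal charges on N2 and N7 are absent from the product.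

Now to the path. The level is B3LYP-D3(BJ)/def2-SVP in the gas phase, the energies are given in electronic energy and a barrier is counted from the minimum at the reactant end of the path, unless something else is named. Bond orders are Wiberg bond orders in the IAO basis. The pair of atoms to look at is C9 and C3. 2% into the stretch of the path in which the bonds change, the electronic energy at B3LYP-D3(BJ)/def2-SVP in the gas phase stands at 13.9 kcal/mol above the minimum at the reactant end of the path; C9-C3 is 2.66 Å long (bond order 0.14).

Where does the transition state lie? The transition state is reached at 32% of the stretch of the path in which the bonds change. How high is the barrier? The calculation finds an 18.2 kcal/mol barrier at B3LYP-D3(BJ)/def2-SVP in the gas phase, in electronic energy, above the minimum at the reactant end of the path, and beside it a 14.6 kcal/mol barrier at ωB97M-V/def2-TZVP//B3LYP-D3(BJ)/def2-SVP in the gas phase, in electronic energy, above the minimum at the reactant end of the path. How far has the bond change come at that point? Judged by how far the bond change has come at the transition state, 28% (under 40% early, over 60% late), the transition state is early; the per cent of the stretch says where it lies on the way, which is another measure. The path runs in one stage.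

Along the stretch, where does C9-C3 reach the midpoint of its change? C9-C3 has made half of its change by 49% of the stretch of the path in which the bonds change.

The bond to look at again is C9-C3. 97% into the stretch of the path in which the bonds change, the electronic energy at B3LYP-D3(BJ)/def2-SVP in the gas phase stands at 18.2 kcal/mol below the minimum at the reactant end of the path; C9-C3 is 1.65 Å long (bond order 0.95). At 97% of that stretch the path is not yet at its end: the energy there lies 18.9 kcal/mol above the minimum at the product end of the path. The calculation gives a -37.1 kcal/mol reaction energy at B3LYP-D3(BJ)/def2-SVP in the gas phase, in electronic energy, between the minima at the two ends of the path. B3LYP-D3(BJ)/def2-SVP puts this step's reaction energy too high: on the same geometries ωB97M-V/def2-TZVP gives -47.8 kcal/mol.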